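Student: Which bonds change in this step, and how high is its barrier?

Tutor: Let us begin with the drawing and read off what sits on each reacting atom: `O=[C:6]1[CH2:8]/[C:9](=C\c2ccoc2)[O:2]1>>O=[C:6]=[O:2].C(c1ccoc1)=[C:9]=[CH2:8]`. As drawn, from left to right, this step is a loss of carbon dioxide from a 4-alkylidene beta-lactone to an allene. The reactant carries a four-membered ring of C6, C8, C9 and O2. C6 is the carbonyl carbon of the ring: it bears the exocyclic oxygen, and its two ring neighbours are O2 and C8. C8 is a methylene group with two hydrogens, set between C6 and C9. C9 has no hydrogen; its ring neighbours are C8 and O2, and outside the ring it holds a double bond to a carbon with one hydrogen. That carbon carries a furan ring, joined through the position beta to the furan oxygen. O2 is the ring oxygen, bound to C6 and C9 alone. Two ring bonds break in this step: C8-C6 and O2-C9. C6-O2 rises to a double bond, and C6 now bears two doubly bound oxygens as the carbon of carbon dioxide. C8-C9 rises to a double bond, and C9 now bears two double bonds, one to the methylene end C8 and one to the carbon with the furan ring.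

In this class one molecule passes through the saddle point; its barriers here are measured from the reactant at its lowest located minimum, at B3LYP-D3(BJ)/def2-SVP, on that level's own geometries and harmonic frequencies, the gas ideal at 1 atm, 298.15 K. To the electronic barrier are added the changes in zero-point energy and thermal enthalpy and the entropy term, which is minus the temperature times the change in entropy. This step has an electronic barrier of 48.8 kcal/mol; in free energy it stands at 44.7 kcal/mol: a correction of -4.1 kcal/mol. A lone molecule gives up neither its translation nor much of its rotation on the way up, so the entropy term stays small: -1.5 kcal/mol. Over 60 counted steps of the class: a median correction of -3.9 kcal/mol, -4.5 kcal/mol to -3.1 kcal/mol for four in five; this step's correction lies inside that range. The rule to carry over: electronic barrier less 3.9 kcal/mol gives the barrier in free energy, within 0.8 kcal/mol for at least four in five counted steps. For this step the median correction gives 44.9 kcal/mol, the computed barrier 44.7 kcal/mol: a gap of 0.2 kcal/mol, inside the margin.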